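In `COC(OC)/[C:7](=[CH:6]/[CH-:3][N+:1](C)=[CH2:10])[CH3:4]>>COC(OC)[C:7](/[CH:6]=[CH:3]\[N:1](C)[CH3:10])=[CH2:4]`, the bond to be made is H4-C10 and the bond to be broken is H4-C4.

The step drawn here, read from left to right, is a [1,6] shift of hydrogen from a methyl group, cis to the dipole on the far carbon of the vinyl group, to the methylene end of a vinyl azomethine ylide, giving an N-methyl-1-aminodiene.

What is the reactant? It is a neutral molecule with two formal charges: N1 carries the plus charge and C3, bonded to N1, carries the minus charge. N1 also bears a methyl group and is double-bonded to the methylene carbon C10. C3 bears one hydrogen and is bonded to C6, and C6 is double-bonded to C7. C7 carries the dimethoxymethyl group and the methyl carbon C4, which holds H4.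

Where does H4 end up? It passes from C4 to C10, the two ends of the six-atom chain C4, C7, C6, C3, N1, C10.

Which other bonds change as drawn? C4-C7 rises to a double bond, C7-C6 drops to a single bond, C6-C3 rises to a double bond, and N1-C10 drops to a single bond.

What is new in the product? C4 is a methylene carbon on C7, C10 is a methyl carbon on N1, and the formal charges on N1 and C3 are gone.

Counted from the reactant at its lowest located minimum: electronic energies, gas phase, geometries from B3LYP-D3(BJ)/def2-SVP throughout. This step's barrier reads 5.9 kcal/mol at B3LYP-D3(BJ)/def2-SVP and 7.8 kcal/mol at ωB97M-V/def2-TZVP, a move by +1.9 kcal/mol. The median move among 127 steps of its class computed alike is +2.3 kcal/mol; eight of ten moves range from +1.2 kcal/mol to +3.3 kcal/mol: this step lies inside that span. The barrier at ωB97M-V/def2-TZVP of a next step computed alike is estimated by its barrier at B3LYP-D3(BJ)/def2-SVP with the class's median added, give or take 1.1 kcal/mol: eight of ten or more of the counted steps lay inside. Before anything is added, this step's two barriers stand 1.9 kcal/mol apart; with the median added the sum reads 8.2 kcal/mol and misses by 0.4 kcal/mol: within the allowance. This step belongs to the 127 steps counted.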